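`CCOC(=O)[C:7]1=[C:1](C)[CH2:2][C:9](=[O:8])[CH2:6]1>>CCOC(=O)[C:7]([C:1](C)=[CH2:2])=[CH2:6].[C-:9]#[O+:8]`

`COc1cccc([C:7]2=[C:1](C)[CH2:2][C:9](=[O:8])[CH2:6]2)c1>>COc1cccc([C:7]([C:1](C)=[CH2:2])=[CH2:6])c1.[C-:9]#[O+:8]`

The pair shown is made of two reactions of a single class: from left to right as drawn, a cheletropic loss of carbon monoxide from a cyclic ketone to a diene each time.

The ethoxycarbonyl member and the 3-methoxyphenyl member differ at one spot: the group on C7 is an ethoxycarbonyl group in the one and a 3-methoxyphenyl group in the other. The left-hand side of each reaction is a single molecule, a five-membered ring ketone with one carbon-carbon double bond in the ring. The right-hand side is two molecules, an open-chain diene and carbon monoxide. Reading the labels, the ring runs from C7 through C1, C2, C9 and C6 back to C7, with the ring double bond between C1 and C7, a methyl group on C1, and O8 as the carbonyl oxygen on C9.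

In both members, C2-C9 and C6-C9 break, and C9 and O8 stand alone on the right. C2-C1 rises to a double bond, and C7-C6 rises to a double bond. C1-C7 drops to a single bond and joins the two new double bonds. C9-O8, a double bond on the left, is drawn as a triple bond on the right, with a formal minus charge on C9 and a formal plus charge on O8.

The changed group sits directly on C7, an atom whose bonds change, on both sides. On the left, C7 is a ring atom, two bonds from C9 through C6. On the right, C7 is an inner carbon of the diene, bonded to C1 and C6.

The structures of reactants and products were optimised once, at B3LYP-D3(BJ)/def2-SVP, and their harmonic frequencies come from that level too; both reaction energies are defined alike: the difference between the separate, relaxed molecules of the two sides, with the left-hand side subtracted; neither the level nor the medium changes: each number is a reaction energy at B3LYP-D3(BJ)/def2-SVP in the gas phase; two reaction energies within 1.0 kcal/mol of each other are too close to call; otherwise the more negative one is named as the lower; each free energy is that of ideal gases at 1 atm and 298.15 K; two product molecules have more free motion than the one reactant had, and only the free energy counts that gain of entropy.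

The reaction energies in electronic energy are 35.9 kcal/mol (the ethoxycarbonyl member) and 32.8 kcal/mol (the 3-methoxyphenyl member): a difference of 3.1 kcal/mol, and the 3-methoxyphenyl member lies lower.

The ethoxycarbonyl member's reaction energy in free energy amounts to 21.7 kcal/mol, the 3-methoxyphenyl member's to 18.4 kcal/mol; the two differ by 3.3 kcal/mol, with the 3-methoxyphenyl member the lower.

Run the 3-methoxyphenyl member's reaction forwards and the ethoxycarbonyl member's backwards, on paper: the energy of that exchange is the 3-methoxyphenyl member's reaction energy less the ethoxycarbonyl member's.

The shifts from electronic energy to free energy are -14.2 kcal/mol (the ethoxycarbonyl member) and -14.4 kcal/mol (the 3-methoxyphenyl member); the difference was -3.1 kcal/mol and becomes -3.3 kcal/mol: a change of 0.2 kcal/mol.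

From 264 reactions of this class 320 pairs were formed and counted: the median shift of a reaction energy is 14.8 kcal/mol in size, the median change of a difference 0.3 kcal/mol; eight in ten differences change by 0.7 kcal/mol or less; ranking is possible in electronic energy for 192 pairs: in free energy the ranking comes out the same in 163, opposite in none, too close to call in 29; that count includes this pair.

On a further pair from this class, the difference in electronic energy is kept as the estimate in free energy, with 0.7 kcal/mol either way covering eight cases out of ten; in 163 of the 192 ranked pairs the lower member stays the same; one reaction energy alone shifts by 14.8 kcal/mol in the median, at least double the 0.3 kcal/mol of a difference; whether the harmonic treatment is right in itself, these counts do not say.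

This pair: a change of 0.2 kcal/mol in the difference, within the 0.7 kcal/mol that covers eight pairs in ten; the 3-methoxyphenyl member stays the lower member, in electronic energy and in free energy.

How often such an estimate holds was counted on some computed cases of the class; for further cases it may hold less often.

B3LYP-D3(BJ)/def2-SVP puts the electronic reaction energies too high: on the same geometries ωB97M-V/def2-TZVP gives +30.4 kcal/mol for the ethoxycarbonyl member and +26.8 kcal/mol for the 3-methoxyphenyl member.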